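Note to self, on what "the barrier" means for this step. Reaction as drawn: `c1(C(=O)Nc2c(cccc2Cl)Cl)n2CCS(c2n[c:3]1[Cl:1])(=O)=O.C1CC[NH:8]C1>>c1(Cl)c(NC(c2[c:3](nc3n2CCS3(=O)=O)[NH+:8]2CCCC2)=O)c(ccc1)Cl.[Cl-:1]`.

Groups come next. The core is a five-membered ring with two nitrogens, fused to a second five-membered ring that holds the sulfonyl group and two methylene carbons. The sulfonyl sulfur is bonded to the ring carbon between the two nitrogens. C3 in the core bears Cl1, and its ring neighbours are a nitrogen and the carbon that bears the amide group. The amide nitrogen carries a dichlorophenyl ring. N8 of the pyrrolidine carries one hydrogen. Across the arrow, C3-N8 forms and C3-Cl1 breaks. In the product N8 keeps its hydrogen and has a formal positive charge, and Cl1 is chloride.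

What happens here is an attack of a neutral amine at a chlorine-bearing heteroaryl carbon.

How high is the barrier of this step? Which kind of energy does the figure belong to, and from which zero is it counted? How far apart do the figures for one saddle point lie?

Convention for these notes: the scale is gas-phase electronic energy, from the isolated molecules, where nothing else is named. A neural network potential named OrbMol v2 provided both energies and geometries. This step has a barrier of 16.2 kcal/mol above the isolated molecules, in electronic energy. The barrier belongs to a single starting conformer.

Now the kind of energy, going from bare electronic energy to free energy. The barrier measured from the isolated molecules goes up by 15.0 kcal/mol when free energy (1 atm, 298 K, low modes treated after Grimme) takes the place of electronic energy. The step then has a barrier of 31.2 kcal/mol above the isolated molecules, in free energy. In the Grimme treatment of low modes, each vibration's entropy lies between that of a harmonic oscillator and that of a free rotor, the softer the vibration the closer to the rotor, while zero-point energy and enthalpy stay harmonic.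

Now the zero of the count: two partners give two zeros to choose from. The electronic barrier is 11.2 kcal/mol higher from the complex of both partners than from the separated molecules. On that second zero this step has a barrier of 27.4 kcal/mol above the two partners' complex, in electronic energy. The free-energy counterpart on that zero is a barrier of 28.5 kcal/mol above the partners' complex, in free energy.

Where does the step lead? The calculation returns a reaction energy that comes to -16.7 kcal/mol from start to end of the path, the products staying together as an ion pair (a count that starts at the reactant complex), in electronic energy. The potential stands in for ωB97M-V in def2-TZVPD. To match DFT on like steps, the energy of the saddle point was lowered by three tenths of a kcal/mol. A hydrogen bond that is not drawn joins a hydrogen on nitrogen of the substrate to N8 at the start.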